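The forecaster saw the two drawn structures, the bonds that change, the level and the medium. It saw no number of the calculation. The reactant is `C/C=C(/N)CC(=O)O` and the product is `C=C(N)[C@H](C)C(=O)O`; with labels the step reads `C/[CH:7]=[C:8](/N)[CH2:6][C:2](=O)O>>C[C@H:7]([C:2](=O)O)[C:8](N)=[CH2:6]`.

What do the drawings alone say? C2 is the carbon of the carboxylic acid group. In the reactant it is bonded to the methylene carbon C6, and C6 is bonded to C8, which bears the amino group. C8 is doubly bonded to C7, and C7 carries a methyl group. In the product C2 is bonded to C7. The bond C2-C7 forms, and C6-C2 breaks. C8-C7 drops to a single bond, and C6-C8 rises to a double bond. The reacting atoms C2, C6, C8 and C7 make up a ring of four atoms at the saddle point.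

How high did the climb look from there? The forecaster reasoned that a shift of a carbon group across a three-carbon frame should be costly, since the migrating carbon would have to keep partial bonds to both ends at once. It thought that the amino group would feed electron density into the frame and that the carboxyl carbon would accept it. The forecaster concluded that this polarisation should bring the cost down, yet it expected the four-membered arrangement to keep the cost up.

What was the saddle point expected to look like? The forecaster judged that the two ends of the path should lie close in energy. The forecaster inferred that the transition state would then be central. It expected both partial bonds to be long and alike, with C6-C2 a shade the shorter since the methyl group on C7 would get in the way of the approach.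

Now the geometry. In the optimised structures the starting bond appears as C6-C2 measuring 1.51 Å at the reactant end of the path, and the saddle point has C6-C2 measuring 1.75 Å at the transition state. For this bond, the forecast of 2.10 Å for C6-C2 is 0.35 Å longer than the calculated value.

The new bond comes next: the same saddle point shows C2-C7 measuring 1.76 Å. The forecast of 2.15 Å for C2-C7 is 0.39 Å longer than the calculated value.

How far have the two bonds come? A word on terms is needed: by bond order is meant the Wiberg bond order in the IAO basis, by charge the IAO charge, at B3LYP-D3(BJ)/def2-SVP. In these terms C2-C7 stands at 68% of its change in bond order at the transition state, while C6-C2 stands at 31% of its change in bond order. The mean is given too: on average the two forming and breaking bonds stand at 50% of their change in bond order. As to where the saddle point lies on the path, the blind forecast that the transition state would be central holds: the saddle point is central.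

What remains is the energy, and its convention: unless something else is named, an energy here is an electronic energy at M06-2X/def2-TZVP on geometries from B3LYP-D3(BJ)/def2-SVP in the gas phase, and a barrier is counted from the minimum at the reactant end of the path. The two ends of the path are linked by a -0.9 kcal/mol reaction energy in electronic energy between the minima at the two ends of the path at M06-2X/def2-TZVP//B3LYP-D3(BJ)/def2-SVP in the gas phase. Between them the calculation finds a barrier in electronic energy above the minimum at the reactant end of the path at M06-2X/def2-TZVP//B3LYP-D3(BJ)/def2-SVP in the gas phase that comes to 61.4 kcal/mol. On the height of this climb, the blind forecast of 42.0 kcal/mol for the barrier in electronic energy above the minimum at the reactant end of the path at M06-2X/def2-TZVP//B3LYP-D3(BJ)/def2-SVP in the gas phase lies 19.4 kcal/mol under the calculated value.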